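The groups beside each moving bond are the place to start. In `c1(NC(c2[c:7]([CH3:3])[n:4]([n:6]c2)-[c:1]2[cH:8]c(cc[c:2]2[Cl:9])Cl)=O)ccccc1`, molecule A, a benzene ring carrying chlorine atoms is joined through C1 to the ring nitrogen N4 of a pyrazole, and that pyrazole also carries a phenyl amide arm on the carbon next to C7. Of the four atoms beside the axis of molecule A, N6 is bare, C7 bears a methyl group, C8 bears a hydrogen and C2 bears a chlorine. In `[CH3:10][n:14]1c2nc(nc(N3CCN(CC3)CC)c2[n:13][c:11]1-[c:17]1[cH:15]ccc[c:12]1[Cl:16])C`, molecule B, a benzene ring carrying chlorine is joined through C17 to the carbon C11 of the imidazole half of a purine, and the pyrimidine half of that purine carries a methyl group and an ethylpiperazine ring. Of the four atoms beside the axis of molecule B, C15 bears a hydrogen, C12 bears a chlorine, N13 is bare and N14 bears a methyl group. Alike in both, the axis joins a chlorinated benzene ring to an azole ring. The difference at the axis lies on the azole end: the bond leaves nitrogen N4 in molecule A and carbon C11 in molecule B, and the methyl group stands on a carbon in the first and on a nitrogen in the second.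

The neural network potential OrbMol v2 gave both geometries and energies. The task is to follow what the turn brings together. The step, each time, is a turn around the bond between two aromatic rings, by way of the flat form. Which atoms pass each other? In the flat form of molecule A C7 lines up with C8, and N6 with C2. The twist of one ring against the other of molecule A is about 65° before the turn, 0° in the transition state and about 70° after the turn. At the transition state the dihedral angle C7-N4-C1-C2 of molecule A comes to -179°. On the edge where C7 of molecule A faces C8, the closest contact at the transition state is H3···H8 at 1.98 Å, and on the edge where N6 of molecule A faces C2, the closest contact at the saddle point is N6···Cl9 at 2.81 Å. N4-C1 of molecule A reads 1.43 Å in the transition structure, against 1.42 Å before the turn and 1.42 Å after the turn, and the angle N4-C1-C2 of molecule A is 121° before the turn, 124° in the transition state and 121° after the turn.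

The second drawing is read in the same order. In the flat form of molecule B C12 lines up with N13, and C15 with N14. The twist of one ring against the other of molecule B moves from about 60° through 0° at the transition state to about 60°. The dihedral angle C12-C17-C11-N14 of molecule B is 180° at the saddle point. Where C12 of molecule B passes N13, the nearest approach is Cl16···N13 at 2.86 Å, and where C15 of molecule B passes N14, the nearest approach is H15···H10 at 2.04 Å. C17-C11 of molecule B keeps the value 1.48 Å from start to end, and before the turn the angle C17-C11-N14 of molecule B is 122°, at the transition state 126°, after the turn 122°.

What does the passage cost? Barriers count from the starting form, as gas-phase electronic energy. The computation returns a 12.7 kcal/mol barrier for molecule A and a 6.8 kcal/mol barrier for molecule B. One starting conformer of each molecule was followed. The ends of each turn can be compared too. The end minus the start of molecule A is 0.2 kcal/mol, too little to call one the lower, and the end of molecule B lies at 0.7 kcal/mol against the start, which counts as level.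

How do the two costs compare? Molecule A has the higher barrier, 5.9 kcal/mol above that of molecule B. Molecule A carries a phenyl amide arm, molecule B a fused pyrimidine ring with an ethylpiperazine. These molecules differ in more than the groups next to the axis. Two remarks on method finish the answer. The potential was fitted to ωB97M-V in def2-TZVPD. Each path keeps every bond of the drawing intact, and its start and end are drawn alike. One saddle point was computed for each molecule, and more may exist.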